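Six reacting atoms make up the ring at the saddle point of this step, and it is in this ring that the bonds change: `Br[C:5]([CH:9]=[CH2:8])=[CH2:7].CC(=O)OC[CH:3]=[O:6]>>CC(=O)OC[C@@H:3]1[CH2:7][C:5](Br)=[CH:9][CH2:8][O:6]1`. The ring runs through C7, C5, C9, C8, O6 and C3, and the transition state is exo, with acetoxymethyl as the reference group. The step drawn here, read from left to right, is a hetero-Diels-Alder reaction of a diene with a heterodienophile.

What do the drawn structures demand of these atoms? The diene `[CH2:8]=[CH:9][C:5](=[CH2:7])Br` carries bromine on C5, and its double bonds are C7-C5 and C9-C8. The heterodienophile `CC(=O)OC[CH:3]=[O:6]` is an aldehyde with the acetoxymethyl group on C3, and its double bond is C3-O6. In the product `CC(=O)OC[C@@H:3]1[CH2:7][C:5](Br)=[CH:9][CH2:8][O:6]1`, two new bonds join the molecules: C7-C3 forms and C8-O6 forms. C5-C9 rises to a double bond, with the bromine still on C5. C7-C5, C9-C8 and C3-O6 each drop to a single bond.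

Where do the energies of this step come from? The saddle point and the minima on both sides were optimised at B3LYP-D3(BJ)/def2-SVP, the geometry's own level. Every other level in this account is a single point on those structures.

How high is the barrier on these structures? Unless something else is named, an energy here is an electronic energy at B3LYP-D3(BJ)/def2-SVP in the gas phase and a barrier is counted from the separated molecules. For the step as drawn, the calculation arrives at a barrier of 18.5 kcal/mol at B3LYP-D3(BJ)/def2-SVP in the gas phase, in electronic energy, above the separated molecules.

What do the other levels give for this saddle point? The first single point yields a barrier of 24.7 kcal/mol at B3LYP/6-31G(d)//B3LYP-D3(BJ)/def2-SVP in the gas phase, in electronic energy, above the separated molecules. The second, which changes the basis set, yields a barrier of 26.1 kcal/mol at B3LYP/def2-SVP//B3LYP-D3(BJ)/def2-SVP in the gas phase, in electronic energy, above the separated molecules. The third, which changes the functional and the basis set, yields a barrier of 24.6 kcal/mol at M06-2X/def2-TZVP//B3LYP-D3(BJ)/def2-SVP in the gas phase, in electronic energy, above the separated molecules.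

What becomes of the reaction energy, taken between the two sides of the step? On the optimised structures, the step has a reaction energy of -30.9 kcal/mol at B3LYP-D3(BJ)/def2-SVP in the gas phase, in electronic energy, between the separate, relaxed molecules of the two sides. The first single point yields a reaction energy of -21.9 kcal/mol at B3LYP/6-31G(d)//B3LYP-D3(BJ)/def2-SVP in the gas phase, in electronic energy, between the separate, relaxed molecules of the two sides. The second yields a reaction energy of -21.7 kcal/mol at B3LYP/def2-SVP//B3LYP-D3(BJ)/def2-SVP in the gas phase, in electronic energy, between the separate, relaxed molecules of the two sides. The third yields a reaction energy of -29.9 kcal/mol at M06-2X/def2-TZVP//B3LYP-D3(BJ)/def2-SVP in the gas phase, in electronic energy, between the separate, relaxed molecules of the two sides.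

How far does each barrier lie from the one at the geometry's own level, and in which direction? Taking the levels in the same order, going from B3LYP-D3(BJ)/def2-SVP to B3LYP/6-31G(d)//B3LYP-D3(BJ)/def2-SVP, in electronic energy in the gas phase, raises the barrier, counted from the separated molecules, by 6.2 kcal/mol. Next, going from B3LYP-D3(BJ)/def2-SVP to B3LYP/def2-SVP//B3LYP-D3(BJ)/def2-SVP, in electronic energy in the gas phase, raises the barrier, counted from the separated molecules, by 7.6 kcal/mol. Finally, going from B3LYP-D3(BJ)/def2-SVP to M06-2X/def2-TZVP//B3LYP-D3(BJ)/def2-SVP, in electronic energy in the gas phase, raises the barrier, counted from the separated molecules, by 6.1 kcal/mol.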